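`COC(=O)[C:8]1=[CH:7][CH:3]=[CH:4]C1.C[CH:5]=[O:6]>>COC(=O)[C@@:8]12C[C@@H:4]([CH:3]=[CH:7]1)[C@H:5](C)[O:6]2`

`C[C:8]1=[CH:7][CH:3]=[CH:4]C1.C[CH:5]=[O:6]>>C[C@@:8]12C[C@@H:4]([CH:3]=[CH:7]1)[C@H:5](C)[O:6]2`

The pair shown is made of two reactions of a single class: from left to right as drawn, a hetero-Diels-Alder reaction of a diene with a heterodienophile each time.

The single change between the two structures is the group on C8: a methoxycarbonyl group in the methoxycarbonyl member, a methyl group in the methyl member. On the left-hand side of each reaction stand two separate molecules. One is a five-membered carbon ring with the double bonds C7-C8 and C4-C3, closed through a methylene carbon between C4 and C8; the other is an aldehyde whose carbonyl group is C5-O6. On the right-hand side stands one bicyclic molecule. Two bonds form, the same in both members: C4-C5 and C8-O6. They close a new ring of six atoms: C4, C5, O6, C8, C7 and C3. As drawn, no pair of bonded atoms comes fully apart; what is lost are double bonds. C7-C8, C4-C3 and C5-O6 each drop to a single bond, and C3-C7 rises to a double bond. The changed group stands on C8 on both sides, an atom whose bonds change. On the left-hand side C8 is one end of the double bond C7-C8; on the right-hand side it is the ring carbon bonded to O6.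

The reaction energies compared are electronic ones, for the gas phase; for both members the reaction energy is taken between the separate, relaxed molecules of the two sides, right-hand side less left-hand side; the four numbers rest on the structures optimised at B3LYP-D3(BJ)/def2-SVP; which member has the lower, that is the more negative, reaction energy is said only for differences above 1.0 kcal/mol.

The reaction energies at M06-2X/def2-TZVP are -4.5 kcal/mol (the methoxycarbonyl member) and -11.7 kcal/mol (the methyl member); the two differ by 7.2 kcal/mol, with the methyl member the lower.

At ωB97M-V/def2-TZVP the reaction energy of the methoxycarbonyl member is -6.1 kcal/mol and that of the methyl member -13.0 kcal/mol, so that the methyl member lies 6.9 kcal/mol lower.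

The difference, the methyl member's reaction energy less the methoxycarbonyl member's, is what a formal exchange would cost or give: the methyl member's reaction forwards together with the methoxycarbonyl member's backwards.

Between M06-2X/def2-TZVP and ωB97M-V/def2-TZVP the shifts in reaction energy are -1.6 kcal/mol for the methoxycarbonyl member, -1.3 kcal/mol for the methyl member; that takes the difference from -7.2 kcal/mol to -6.9 kcal/mol: a change of 0.3 kcal/mol.

For 527 pairs from 530 reactions of the class, the median shift of a reaction energy is 0.7 kcal/mol in size, the median change of a difference 0.2 kcal/mol; eight in ten differences change by 0.5 kcal/mol or less; of 373 pairs with a lower member at M06-2X/def2-TZVP, that member is still the lower at ωB97M-V/def2-TZVP in 354, the other one in none, and the call is too close in 19; that count includes this pair.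

If a further pair from the class is to be judged, take the difference as it stands at M06-2X/def2-TZVP and use that value at ωB97M-V/def2-TZVP: eight pairs out of ten stay within 0.5 kcal/mol; the ranking is kept in 354 of 373 ranked pairs; for a single reaction energy the median shift is 0.7 kcal/mol, two times the difference's 0.2 kcal/mol or more; the counts compare one setting with the other and give no verdict on either level.

This pair's own difference changes by 0.3 kcal/mol between the two settings, within the rule's 0.5 kcal/mol; at M06-2X/def2-TZVP as at ωB97M-V/def2-TZVP, the lower reaction energy belongs to the methyl member.

How often such an estimate holds was counted on some computed cases of the class; for further cases it may hold less often.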